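Start with what sits on the reacting atoms in `COC(=O)[N-:1][N+:6](C)=[CH2:9].C[CH:5]=[CH2:2]>>COC(=O)[N:1]1[N:6](C)[CH2:9][C@@H:5](C)[CH2:2]1`: a methoxycarbonyl group on N1, a methyl group on N6 and a methyl group on C5. As drawn, from left to right, this step is a 1,3-dipolar cycloaddition of an azomethine imine to an alkene.

The dipole `[CH2:9]=[N+:6](C)[N-:1]C(=O)OC` has a chain of three reacting atoms. N1 has the formal negative charge, N6 has the formal positive charge, and C9 is a methylene end, double-bonded to N6. In the alkene `[CH2:2]=[CH:5]C`, propene, C5 has one hydrogen besides its methyl group, and C2 is a methylene end, double-bonded to C5.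

Two bonds form. N1-C2 is a new bond from the negatively charged nitrogen to the methylene end of the alkene, and C9-C5 is a new bond from the methylene end of the dipole to the methyl-bearing alkene carbon. C9-N6 drops to a single bond, and so does C5-C2.

New in `COC(=O)[N:1]1[CH2:2][C@H:5](C)[CH2:9][N:6]1C` is a five-membered ring of N1, N6, C9, C5 and C2. Both nitrogens are neutral, C9 and C2 are ring methylenes, and C5 is a stereocentre.

One level throughout, B3LYP-D3(BJ)/def2-SVP, gas phase, geometries and harmonic frequencies included; in this class two molecules meet at the saddle point; each barrier is taken from the separated molecules. To the electronic barrier is added the change in zero-point energy, the energy that a molecule's vibrations keep even at absolute zero. This step's barrier is 2.6 kcal/mol in electronic energy and 4.3 kcal/mol with zero-point energy: a correction of +1.7 kcal/mol. Over 101 counted steps of the class: a median correction of +1.5 kcal/mol, +1.2 kcal/mol to +1.7 kcal/mol for four in five; this step's correction lies at the upper end of that range. A margin of 0.3 kcal/mol around the electronic barrier plus 1.5 kcal/mol took in at least four in five of these steps: keep it for a further step. Tried on this step: 2.6 kcal/mol and 1.5 kcal/mol add up to 4.1 kcal/mol; the calculation gives 4.3 kcal/mol: 0.2 kcal/mol off, inside the margin.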